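The forecaster had the drawn structures and the list of changing bonds, and it had no computed number: `O(C(NCCCC[C@H](NC(OC(C)(C)C)=O)[CH:11]=[O:7])=O)C.C1CC[C@@H]([C:4](=O)[OH:2])[N:10]1[C:5]1=[CH:3]CCCC1>>C1C/[N+:10]([C@H]([C:4]([O-:2])=O)C1)=[C:5]1\CCCC[C@@H:3]1[C@H:11]([C@@H](NC(OC(C)(C)C)=O)CCCCNC(OC)=O)[OH:7]`. The change drawn is an addition of a proline enamine to an aldehyde. On the left, the substrate carries an aldehyde group in which C11 is double-bonded to O7. The cyclohexanone proline enamine has N10 attached to C5, a double bond between C5 and C3, and a carboxylic acid group in which O2 bears H2. Two bonds form, C11-C3 and O7-H2, and one breaks, H2-O2. In the product C11 and C3 are joined, O7 carries the former H2, C5-C3 and C11-O7 have become single bonds, and N10 is double-bonded to C5. For the numbers on bonds further down, the Wiberg bond orders were computed with GFN2-xTB.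

The forecaster pictured one compact event in which the acid of the proline ring delivers H2 to O7 while C3 attacks C11. It reasoned that separated charges should be costly in the gas phase. The forecaster concluded that the transition state should lean on the proton transfer to avoid a bare alkoxide. The forecaster expected C11-C3 to be partly formed and long at the transition state. H2-O2 should be clearly stretched beyond a normal acid bond. The forecaster reasoned that O7 should grow strongly basic as it takes up charge. The proton should therefore move with the later part of the carbon-carbon bond formation.

For the height of the barrier, the forecaster expected the carbamate nitrogen on the neighbouring carbon to activate the aldehyde somewhat. It assumed that a weak contact between the acid and the carbonyl oxygen would pre-organise the pair. The electronic energy of the transition state should then lie only slightly above the isolated molecules. The forecaster judged that bringing two molecules together should exact a large entropy penalty, and that the flexible chains would lose some freedom as well. The forecaster concluded that the free energy barrier should combine the electronic part with this penalty.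

Both energies and geometries were computed with the neural network potential OrbMol v2. Gas-phase free energy (Grimme's treatment of low modes, 1 atm and 298 K) is meant, counted from the isolated molecules. The overall balance of this step shows a reaction energy that comes to 3.5 kcal/mol between the separate, relaxed molecules of both sides. For the step as drawn, the calculation arrives at a 26.0 kcal/mol barrier. The blind guess of 17.0 kcal/mol for the barrier lay 9.0 kcal/mol too low. The barrier is that of a single initial conformer.

Geometry comes next. The new carbon-carbon bond appears with C11-C3 at 2.05 Å at the saddle point and C11-C3 at 1.57 Å at the product end of the path. The blind forecast of 1.98 Å for C11-C3 at the saddle lay 0.07 Å too short. That bond carries a bond order of 0.43 for C11-C3. The enamine part of the structure has a bond order of 1.34 for C5-C3 and a bond order of 1.37 for N10-C5. The aldehyde and acid groups contribute a bond order of 1.42 for C11-O7 and a bond order of 1.21 for O2-C4.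

The proton remains. On the receiving side the optimised structures give O7-H2 at 1.35 Å at the saddle and O7-H2 at 0.98 Å at the path's product end. The same bond has a bond order of 0.26 for O7-H2 at the transition state, beside a bond order of 0.54 for H2-O2 for the bond to the acid oxygen. The breaking bond shows H2-O2 at 0.97 Å in the path's first minimum and H2-O2 at 1.09 Å in the transition state. The forecast of 1.20 Å for H2-O2 ended up 0.11 Å too long. The potential imitates ωB97M-V/def2-TZVPD. To agree with DFT on steps of this kind, the energy of the saddle point was lowered by three tenths of a kcal/mol. The drawing leaves out a hydrogen bond from a hydrogen on nitrogen of the substrate to a carbonyl oxygen of the cyclohexanone proline enamine, present at the end.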